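Start with the bonds you have to make and break in `COC(=O)[N:3]=[N+:6]=[N-:7].C/[CH:2]=[CH:4]/CO>>COC(=O)[N:3]1[N:6]=[N:7][C@H:4](CO)[C@H:2]1C`. Two bonds form: N3-C2 and N7-C4. And what breaks? As drawn, no atom loses a partner. C2-C4 drops to a single bond, and N3-N6 drops to a single bond. Now look at what the reacting atoms carry. N3 bears the ester group, C2 the methyl group and C4 the hydroxymethyl group. N6 stands between N3 and N7 and takes no new bond. The three nitrogens and the two carbons make up a five-membered ring in the product.

As drawn, from left to right, this step is a 1,3-dipolar cycloaddition of an azide to an alkene.

Where does the geometry come from? The saddle point and the minima on both sides were optimised at B3LYP-D3(BJ)/def2-SVP in the gas phase. At the saddle point the reacting atoms form a ring of five atoms. Every other level you meet here is a single point on those geometries. So what is open? How high is the barrier at the geometry's own level, what does each other level give, and how far does each number lie from the first?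

Energies are given in electronic energy at B3LYP-D3(BJ)/def2-SVP in the gas phase and a barrier is counted from the separated molecules, unless something else is named. How high is the barrier, then? The calculation gives a barrier of 11.9 kcal/mol at B3LYP-D3(BJ)/def2-SVP in the gas phase, in electronic energy, above the separated molecules. And the step as a whole? It comes with a -32.8 kcal/mol reaction energy at B3LYP-D3(BJ)/def2-SVP in the gas phase, in electronic energy, between the separate, relaxed molecules of the two sides.

Now keep the functional and change the basis set. This single point yields a barrier of 10.3 kcal/mol at B3LYP-D3(BJ)/6-31G(d)//B3LYP-D3(BJ)/def2-SVP in the gas phase, in electronic energy, above the separated molecules. For the whole step you get a -34.6 kcal/mol reaction energy at B3LYP-D3(BJ)/6-31G(d)//B3LYP-D3(BJ)/def2-SVP in the gas phase, in electronic energy, between the separate, relaxed molecules of the two sides. How far is that barrier from the first one? In electronic energy in the gas phase, the change from B3LYP-D3(BJ)/def2-SVP to B3LYP-D3(BJ)/6-31G(d)//B3LYP-D3(BJ)/def2-SVP lowers the barrier, counted from the separated molecules, by 1.6 kcal/mol.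

Next, take another functional on that same basis set. Here the barrier is a barrier of 16.9 kcal/mol at M06-2X/6-31G(d)//B3LYP-D3(BJ)/def2-SVP in the gas phase, in electronic energy, above the separated molecules. The step as a whole has a -39.7 kcal/mol reaction energy at M06-2X/6-31G(d)//B3LYP-D3(BJ)/def2-SVP in the gas phase, in electronic energy, between the separate, relaxed molecules of the two sides. And the shift? In electronic energy in the gas phase, the change from B3LYP-D3(BJ)/def2-SVP to M06-2X/6-31G(d)//B3LYP-D3(BJ)/def2-SVP raises the barrier, counted from the separated molecules, by 5.0 kcal/mol.

What happens if you hold on to that functional and change the basis set once more? The single point now delivers a barrier of 22.6 kcal/mol at M06-2X/def2-TZVP//B3LYP-D3(BJ)/def2-SVP in the gas phase, in electronic energy, above the separated molecules. Beside it stands a -31.6 kcal/mol reaction energy at M06-2X/def2-TZVP//B3LYP-D3(BJ)/def2-SVP in the gas phase, in electronic energy, between the separate, relaxed molecules of the two sides. How far from the geometry's own level are you now? In electronic energy in the gas phase, the change from B3LYP-D3(BJ)/def2-SVP to M06-2X/def2-TZVP//B3LYP-D3(BJ)/def2-SVP raises the barrier, counted from the separated molecules, by 10.7 kcal/mol.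

One functional remains, on that same basis set. Its single point comes out with a barrier of 20.0 kcal/mol at ωB97M-V/def2-TZVP//B3LYP-D3(BJ)/def2-SVP in the gas phase, in electronic energy, above the separated molecules. For the step you find a -34.7 kcal/mol reaction energy at ωB97M-V/def2-TZVP//B3LYP-D3(BJ)/def2-SVP in the gas phase, in electronic energy, between the separate, relaxed molecules of the two sides. And the last shift? In electronic energy in the gas phase, the change from B3LYP-D3(BJ)/def2-SVP to ωB97M-V/def2-TZVP//B3LYP-D3(BJ)/def2-SVP raises the barrier, counted from the separated molecules, by 8.1 kcal/mol.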